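The bonds to be made and broken are named by their atom labels in `N[C:9](=O)/[C:7](O)=[CH:4]\[OH:3]>>N[C:9](=O)[OH:3].O[C:7]#[CH:4]`. This step is classed by the bonds that change in it: a carbon-oxygen bond forms, a carbon-carbon bond breaks, a carbon-oxygen bond breaks and a carbon-carbon double bond becomes a triple bond; the other members are steps that start from one molecule, taken from a public data set and computed anew, that share this pattern. Of a structure only the changing bonds, and which of them have an atom in common, decide on membership; 10 non-hydrogen atoms is the largest member's size.

What is the starting molecule? It is `N[C:9](=O)/[C:7](O)=[CH:4]\[OH:3]`, an open-chain amide with two hydroxyl groups on its carbon-carbon double bond. Its carbonyl carbon C9 bears the amino group and the carbonyl oxygen, and its third bond goes to C7.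

What sits at the other two carbons? C7 carries a hydroxyl group and a double bond to C4. C4 carries one hydrogen and the hydroxyl oxygen O3. The double bond is drawn with C9 and O3 on the same side.

Which bonds change? One bond forms, C9-O3, between the carbonyl carbon and the oxygen on C4. Two bonds break: C9-C7, which takes the amide carbon off the chain, and C4-O3, which takes that oxygen off C4. At the saddle point the reacting atoms C9, C7, C4 and O3 form a ring of four atoms.

What comes out? Two molecules. In `N[C:9](=O)[OH:3]`, carbamic acid, C9 now bears O3 as a hydroxyl group beside its amino group and carbonyl oxygen. In `[CH:4]#[C:7]O`, ethynol, a triple bond joins C7 and C4, with a hydroxyl group on C7 and a hydrogen on C4.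

Barriers from the minimum at the reactant end of the path, in electronic energy, in the gas phase, on geometries optimised at B3LYP-D3(BJ)/def2-SVP. -3.1 kcal/mol: by so much this step's barrier moves from M06-2X/def2-TZVP, 95.4 kcal/mol, to ωB97M-V/def2-TZVP, 92.3 kcal/mol. The class's own record, 87 steps computed alike: a median move of -2.3 kcal/mol, eight of ten from -3.5 kcal/mol to -1.5 kcal/mol: this step lies inside that span. For a next step computed alike expect the barrier at ωB97M-V/def2-TZVP within 1.2 kcal/mol of its barrier at M06-2X/def2-TZVP plus the class's median: in the class itself that held for eight of ten or more of the steps. With nothing added this step's barriers at M06-2X/def2-TZVP and at ωB97M-V/def2-TZVP lie 3.1 kcal/mol apart; the class's median added gives a sum of 93.1 kcal/mol, 0.8 kcal/mol away: within the allowance. The 87 steps counted include this step.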